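Look at the groups around the reacting atoms in `CS[C:5](=[S:7])[O:8][C:9](C)(C)[CH3:6]>>CS[C:5]([SH:7])=[O:8].C[C:9](C)=[CH2:6]`. As drawn, from left to right, this step is a Chugaev elimination. What do you see on the left? You see a xanthate ester: C5 carries a methylthio group, doubly bonded S7 and singly bonded O8, and O8 is joined to C9, the tertiary carbon of a tert-butyl group. C9 bears two methyl groups and C6, a third methyl carbon, which holds H6. Which bonds change? H6-C6 breaks, C9-O8 breaks and H6-S7 forms. At the saddle point the reacting atoms form a ring of six atoms. What is new on the right? C6-C9 rises to a double bond, giving isobutene; O8-C5 rises to a double bond and C5-S7 drops to a single bond, and S7 now bears the former H6.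

Counted from the reactant at its lowest located minimum: electronic energies, gas phase, geometries from B3LYP-D3(BJ)/def2-SVP throughout. The barrier of this step: 29.3 kcal/mol at B3LYP/def2-SVP; 29.7 kcal/mol at B3LYP-D3(BJ)/def2-SVP; the move, +0.4 kcal/mol. In its class, 105 steps computed alike, the same change comes to -0.4 kcal/mol in the median and to between -1.7 kcal/mol and +0.7 kcal/mol in eight of ten: this step lies inside that span. The class's median move is small, -0.4 kcal/mol, so it is the allowance that counts; for a next step computed alike expect the barrier at B3LYP-D3(BJ)/def2-SVP within 1.3 kcal/mol of its barrier at B3LYP/def2-SVP plus the class's median: of the steps counted, eight of ten or more bear that out. Taken as it is, this step's barrier at B3LYP/def2-SVP misses the one at B3LYP-D3(BJ)/def2-SVP by 0.4 kcal/mol; once the median is added the distance is 0.8 kcal/mol (the sum: 28.9 kcal/mol): within the allowance; here the barrier at B3LYP/def2-SVP taken as it is lies nearer than the sum. The 105 steps counted include this step.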